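The bonds to be made and broken are read off the labelled atoms in `O=[c:7]1[o:4][c:2](-c2ccc(C3CC3)cc2)[n:8][s:9]1>>O=[C:7]=[O:4].c1cc([C:2]#[N+:8][S-:9])ccc1C1CC1`. The step drawn here, read from left to right, is a loss of carbon dioxide from a 1,3,4-oxathiazol-2-one to a nitrile sulfide.

One molecule goes in and two come out. The reactant has a five-membered ring, and going round it the atoms are C7, O4, C2, N8 and S9, with S9 joined back to C7. C7 is the carbonyl carbon: it carries an exocyclic oxygen, which has no label, and it stands between the ring oxygen O4 and the ring sulfur S9. C2 stands between O4 and N8 and carries the one substituent on the ring, a benzene ring. That benzene ring has a cyclopropyl group in the para position. N8 and S9 carry no substituent, and no hydrogen sits on any of the five ring atoms. O4 has two neighbours, C2 and C7, and S9 has two, N8 and C7. The molecule as drawn has no formal charge.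

Two bonds break, C2-O4 and S9-C7. Both are ring bonds, so the ring opens at two places and gives two molecules. C7, O4 and the carbonyl oxygen go to one of them, and C2, N8 and S9 go to the other. No connection between atoms that were apart in the reactant is drawn. The remaining changes lie in bonds that are already there. C7-O4 rises to a double bond, and C7 ends up with two double bonds to oxygen in `O=C=O`. The other product, `[S-:9][N+:8]#[C:2]c1ccc(C2CC2)cc1`, has a triple bond between C2 and N8. C2 still bears the benzene ring, N8 has a formal plus charge, and S9 has a formal minus charge with N8 as its single neighbour. The benzene ring and the cyclopropyl group have no bond that changes in this step.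

Counted from the reactant at its lowest located minimum; in this class one molecule passes through the saddle point; all at B3LYP-D3(BJ)/def2-SVP, geometries and harmonic frequencies too, as an ideal gas at 298.15 K and 1 atm. The Gibbs free energy of activation is the electronic barrier plus the changes in zero-point energy and thermal enthalpy, plus the entropy term, which is minus the temperature times the change in entropy. This reaction's barrier: 33.4 kcal/mol in electronic energy, 29.6 kcal/mol in free energy; the correction is -3.8 kcal/mol. By itself the entropy term is -2.3 kcal/mol: on one molecule's way to the saddle point, translation and nearly all rotation stay as they were. In the 197 reactions counted for this class the median correction is -3.4 kcal/mol, four in five from -4.0 kcal/mol to -2.9 kcal/mol; here it lies inside that range. A margin of 0.6 kcal/mol around the electronic barrier less 3.4 kcal/mol took in at least four in five of these reactions: keep it for a further reaction. 33.4 kcal/mol less 3.4 kcal/mol leaves 30.0 kcal/mol; computed: 29.6 kcal/mol; the gap, 0.4 kcal/mol, lies inside the margin. This step's electronic barrier is better taken from ωB97M-V/def2-TZVP, which on the same geometries gives 40.8 kcal/mol.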